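`CC[C:1](C(=O)OC)=[N+:6]=[N-:8].Br[C:9]#[CH:2]>>CC[C@:1]1(C(=O)OC)[N:6]=[N:8][C:9](Br)=[CH:2]1`

`CC[C:1](C(=O)OC)=[N+:6]=[N-:8].Cl[C:9]#[CH:2]>>CC[C@:1]1(C(=O)OC)[N:6]=[N:8][C:9](Cl)=[CH:2]1`

The two reactions drawn here belong to one class: read from left to right, each is a 1,3-dipolar cycloaddition of a diazo compound to an alkyne.

Both the bromo member and the chloro member start from one diazo compound. Its carbon C1 carries an ethyl group and a methyl ester group and is joined by a double bond to N6, which is joined in turn to the terminal nitrogen N8; N6 bears a formal positive charge and N8 a formal negative one. The partner in each case is a terminal alkyne, in which C2 carries a hydrogen and is triple-bonded to C9. In both reactions C1-C2 forms and N8-C9 forms. These two new bonds join the ends of the diazo unit to the two alkyne carbons. C1-N6 drops to a single bond, C2-C9 drops to a double bond, and no bond is drawn as breaking. The one group that is changed is the halogen on C9: bromine in the bromo member, chlorine in the chloro member. It sits directly on a reacting atom, one that gains a bond to N8. Each product has a ring of five atoms, C1, N6, N8, C9 and C2, with double bonds between N6 and N8 and between C9 and C2. The formal charges are gone, and C1 is a ring carbon with four single bonds.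

The two barriers have one kind of zero: the separated molecules; the numbers compared are electronic energies in the gas phase; gaps of 1.0 kcal/mol or less are left uncalled; the energies at both levels rest on the geometries optimised at B3LYP-D3(BJ)/def2-SVP. The barriers at B3LYP/def2-SVP are 20.0 kcal/mol for the bromo member and 21.1 kcal/mol for the chloro member; the bromo member's is the lower by 1.1 kcal/mol. At B3LYP-D3(BJ)/def2-SVP the barrier is 13.0 kcal/mol for the bromo member and 13.9 kcal/mol for the chloro member: the two lie 0.9 kcal/mol apart, too close to call. Between B3LYP/def2-SVP and B3LYP-D3(BJ)/def2-SVP the two barriers move by -7.0 kcal/mol (the bromo member) and -7.2 kcal/mol (the chloro member); the gap, the chloro member's barrier less the bromo member's, goes from +1.1 kcal/mol to +0.9 kcal/mol: a move of 0.2 kcal/mol. Across 327 counted pairs of 313 reactions in this class, by size, the median move is 6.9 kcal/mol for a barrier and 0.7 kcal/mol for a gap, and eight gaps of ten move by 1.8 kcal/mol or less; of the 238 pairs whose gap is called at B3LYP/def2-SVP, the order is kept at B3LYP-D3(BJ)/def2-SVP by 184, turned round by 11 and too close to call for 43; this pair is one of those counted. For a further pair of this class, the estimate of the gap at B3LYP-D3(BJ)/def2-SVP is the gap at B3LYP/def2-SVP, to within 1.8 kcal/mol in eight cases of ten; a single barrier is another matter: its median move, 6.9 kcal/mol, is at least twice the gap's, 0.7 kcal/mol; these numbers leave aside how near either level comes to the truth. For this pair the gap's move is 0.2 kcal/mol: within the 1.8 kcal/mol of eight in ten; and the order that is called at B3LYP/def2-SVP cannot be called at B3LYP-D3(BJ)/def2-SVP.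

How often such an estimate holds was counted on some computed cases of the class; for further cases it may hold less often.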